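`C([C@@H](CS)C(=O)[NH:1][C@H:4]1[CH2:2][C@H:6]([CH2:7][CH2:5][CH2:3]1)[C:8](O)=[O:9])c1ccccc1`

An amide nitrogen, N1, hangs from C4 of the six-membered ring, and a carboxylic acid carbon, C8, hangs from C6, with C2 lying between those two ring positions. The amide carbonyl leads to a side chain whose first carbon bears a thiol-bearing methylene and a benzyl group. The compound is drawn here: `C([C@@H](CS)C(=O)[NH:1][C@H:4]1[CH2:2][C@H:6]([CH2:7][CH2:5][CH2:3]1)[C:8](O)=[O:9])c1ccccc1` What happens here is a cyclohexane ring passing out of its chair. The moving part is the whole ring, C4-C3-C5-C7-C6-C2, in which C3, C5 and C7 carry no further group. The neural network potential OrbMol v2 produced energies and geometries. The chair is the one in which N1 on C4 is axial and C8 on C6 is axial. Whether this chair is the lower of the two was not computed. A chair lies at the start and a boat-like form at the end.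

The forecaster began from the two substituents, which lay across C2 and pointed the same way on one face, and judged this the poorer chair on steric grounds. N1 and C8 were thought to crowd each other as well as the axial hydrogen on C5. In the gas phase, the forecaster reasoned, that same arrangement let the amide and the acid reach each other, and a hydrogen bond between them seemed likely to make the start a folded, stabilised structure. Leaving the chair was taken to splay the axial groups apart and relieve the strain, which argued for a barrier and an end energy below those of plain cyclohexane. The hydrogen bond pulled the other way, as the transition region stretched it, yet the flexible side chain appeared able to keep much of the contact in a twist-boat. The forecaster therefore settled on a modest net reduction, with the barrier slightly below the parent value and the twist-boat some way above the start, strain relief outweighing the partial loss of hydrogen bonding.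

Numbers mean gas-phase electronic energy, measured from the starting minimum. The computation gives a climb of 7.3 kcal/mol to the saddle point. The barrier is that of one starting conformer. The end lies 1.9 kcal/mol above the start, leaving 5.4 kcal/mol for the reverse step. The group joined through C6-C8 turns as well. The total pucker of the ring reads 0.56 Å in the transition state, against 0.54 Å in the chair and 0.74 Å in the boat-like form. The potential mimics ωB97M-V/def2-TZVPD. The guess for the barrier, 9.5 kcal/mol, turned out 2.2 kcal/mol too high. The guess of 4.0 kcal/mol for the end minus the start proved 2.1 kcal/mol too high. The step ends before the inverted chair, which was not computed.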